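Which bonds have to be made and broken in `C[N+:2](C)([O-:3])[CH2:7][CH:5]1CCCC1>>C[N:2](C)[OH:3].C1CC[C:5](=[CH2:7])C1`?

The bond to make is H5-O3, and the bonds to break are H5-C5 and C7-N2. As drawn, from left to right, this step is a Cope elimination. Let us read the two sides with those labels in hand. The left side is a single molecule, a tertiary amine oxide with two methyl groups and a cyclopentylmethyl group on nitrogen. Its nitrogen, N2, carries a formal positive charge, and its oxygen, O3, carries a formal negative charge. C7 is the methylene carbon of the cyclopentylmethyl group, bonded to N2 and to the ring carbon C5. C5 bears H5. The oxygen that receives H5 is the oxygen already bonded to N2, and no second reagent stands on the left. The right side holds two molecules, neither with a formal charge. One is dimethylhydroxylamine, in which O3 bears the former H5 and N2 has lost C7. The other is methylenecyclopentane, a five-membered carbon ring carrying a methylene end. In that alkene, C5-C7 rises to a double bond, with H5 gone from one of its carbons and N2 gone from the other.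

Both reaction energies are differences between the separate, relaxed molecules of the two sides, product side less reactant side; geometries, harmonic frequencies and energies are all computed at B3LYP-D3(BJ)/def2-SVP in the gas phase; throughout this class one molecule becomes two; free energies are for ideal gases at 298.15 K, each species at 1 atm. This step's reaction energy is 3.4 kcal/mol in electronic energy and -13.3 kcal/mol in free energy: a correction of -16.7 kcal/mol. The entropy term alone comes to -13.3 kcal/mol: two molecules move and turn freely where one did, and what was vibration is now free motion; beside the entropy term stands -3.4 kcal/mol of zero-point energy and thermal enthalpy. For the 8,144 computed steps of whatever class in which one molecule becomes two, the largest with 24 non-hydrogen atoms, the corrections have their median at -15.1 kcal/mol; -17.1 kcal/mol to -13.3 kcal/mol holds four in five; a step of an unknown class can go by this: take 15.1 kcal/mol off its electronic reaction energy, give or take 2.0 kcal/mol. That margin comes from the steps counted, most of which lose a small molecule, and does not hold for every class: many steps that split a molecule take off about 18 kcal/mol. In this class by itself 66 steps are counted: a median correction of -17.1 kcal/mol, with four in five from -18.4 kcal/mol to -16.2 kcal/mol; this step's own correction lies inside that range. For a further step of the class: take 17.1 kcal/mol off its electronic reaction energy to obtain the one in free energy; margin 1.3 kcal/mol, that range's farthest reach from its median; both margins are on the correction between the two kinds of energy, neither on the level's own error. For this step the count of molecules alone leads to -11.7 kcal/mol, the calculation to -13.3 kcal/mol: a gap of 1.6 kcal/mol, inside the count's margin of 2.0 kcal/mol. With the class known, 3.4 kcal/mol less 17.1 kcal/mol comes to -13.7 kcal/mol, which leaves 0.4 kcal/mol to the computed -13.3 kcal/mol, inside the class's margin of 1.3 kcal/mol; on this step the class's rule is the closer of the two.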